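Which bonds have to be made and broken in `COc1cccc([S@:8]([CH2:9][CH:3]=[CH2:7])=[O:4])c1>>COc1cccc([S:8][O:4][CH2:7][CH:3]=[CH2:9])c1`, and what barrier does this step carry?

As drawn, from left to right, this step is a [2,3]-sigmatropic rearrangement of an allylic sulfoxide or selenoxide (the Mislow-Evans type).

The new bond is C7-O4, and C9-S8 breaks. The reactant is an allylic sulfoxide: S8 carries O4 through a drawn double bond, the methylene carbon C9 of the allyl group, and a phenyl ring with a methoxy group meta to sulfur. S8 is drawn with a defined configuration. Within the allyl group, C9 is joined to the methine carbon C3, and C3 is joined by a double bond to the terminal methylene carbon C7. The product is an allyl sulfenate ester: S8 bears the aryl ring and O4, and O4 bears C7. S8-O4 drops to a single bond, C3-C9 rises to a double bond, and C7-C3 drops to a single bond. C9 is a methylene end of the alkene in the product. At the saddle point, the reacting atoms S8, O4, C7, C3 and C9 form a ring of five atoms.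

A barrier is counted from the reactant at its lowest located minimum; the level is B3LYP-D3(BJ)/def2-SVP throughout, and the kind of energy is electronic; the structures are the gas-phase ones throughout, and a solvent model is laid on them in single-point calculations. In the gas phase this step's barrier is 13.1 kcal/mol; in a conductor-like polarizable continuum model of acetonitrile it is 15.3 kcal/mol: a change of +2.2 kcal/mol. Across the 157 steps counted in this class, this change of medium moves the barrier by +2.8 kcal/mol in the median; +1.9 kcal/mol to +3.4 kcal/mol covers eight of ten steps; this step, itself counted, lies within that span. Turning to a further step of this class, to get the barrier in the conductor-like model of acetonitrile, add 2.8 kcal/mol to the one in the gas phase; the margin that goes with the estimate is 0.9 kcal/mol (so far does the span reach from its median); the margin is on the shift alone, not on how true the continuum model is. Carried out on this step, the rule gives 13.1 kcal/mol plus 2.8 kcal/mol, that is 15.9 kcal/mol; in the conductor-like model of acetonitrile the calculation finds 15.3 kcal/mol, so that 0.6 kcal/mol lies between the two, inside the margin; had nothing been added, 2.2 kcal/mol would lie between the two. B3LYP-D3(BJ)/def2-SVP puts this step's gas-phase barrier too low: on the same geometries ωB97M-V/def2-TZVP gives 25.2 kcal/mol.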